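Which bonds have to be made and broken in `CC[C:9](=[O:7])/[CH:4]=[C:3](/C)[O:5][C:8](=O)c1cccc(Cl)c1>>CC/[C:9]([O:7][C:8](=O)c1cccc(Cl)c1)=[CH:4]/[C:3](C)=[O:5]`?

As drawn, from left to right, this step is a 1,5-shift of an acyl group between the two oxygens of an enol ester of a 1,3-dicarbonyl compound.

The new bond is O7-C8, and the bond that is lost is O5-C8. Four further bonds change order, along the chain of atoms that links O7 to O5.

What stands at the reacting atoms in the reactant? C9 bears an ethyl group, is double-bonded to O7 and is joined by a single bond to C4. C4 bears one hydrogen and is double-bonded to C3. C3 bears a methyl group and is single-bonded to O5. O5 is joined to C8, the carbonyl carbon of the ester, and C8 bears its own carbonyl oxygen and a benzene ring with a chlorine in the meta position.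

How does the chain change? C9-C4 rises to a double bond, and C3-O5 rises to a double bond. O7-C9 drops to a single bond, and C4-C3 drops to a single bond.

What is new in the product? In `CC/[C:9](=[CH:4]/[C:3](C)=[O:5])[O:7][C:8](=O)c1cccc(Cl)c1`, O5 is the carbonyl oxygen of a methyl ketone, and O7 is the ester oxygen that bears the acyl group.

Are the two sides the same compound? The ethyl group stands on C9 and the methyl group on C3, so the two ends of the chain differ, and reactant and product are two distinct isomers.

Both barriers are electronic energies in the gas phase, counted from the reactant at its lowest located minimum, on geometries from B3LYP-D3(BJ)/def2-SVP. This step's barrier reads 15.0 kcal/mol at B3LYP-D3(BJ)/def2-SVP and 15.8 kcal/mol at ωB97M-V/def2-TZVP, a move by +0.8 kcal/mol. Over 160 steps of the class, computed alike, that change has a median of +1.8 kcal/mol; its middle eight tenths run from +1.0 kcal/mol to +2.9 kcal/mol: this step lies under the lower end of that span. Add the class's median to a barrier at B3LYP-D3(BJ)/def2-SVP: in eight of ten or more of these steps the sum lay within 1.1 kcal/mol of the barrier at ωB97M-V/def2-TZVP; on a next step of the class allow for as much. For this step the sum is 16.8 kcal/mol and the barrier at ωB97M-V/def2-TZVP 15.8 kcal/mol: 1.0 kcal/mol apart, within the allowance.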